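In the step drawn as `C(N(c1cn(-c2ccc(F)c(c2)C(F)(F)F)n[c:8]1)C[CH:9]=[CH2:7])(c1ccc(cc1)Nc1ccncn1)=O>>n1[c:8]2c(cn1-c1cc(c(F)cc1)C(F)(F)F)N(C(c1ccc(cc1)Nc1ccncn1)=O)C[CH:9][CH2:7]2`, the reactant has C8 as a pyrazole ring carbon, bonded to a ring nitrogen and to the ring carbon that bears the amide nitrogen. That amide nitrogen also carries the allyl group, whose terminal carbon C7 is double-bonded to C9. The substituted benzoyl group stands on the amide nitrogen too, and the aryl group with its fluorine and trifluoromethyl group stands on the other ring nitrogen. The unpaired electron is drawn on C8 in the reactant and on C9 in the product. One bond forms, C7-C8, and C7-C9 becomes a single bond. The drawing shows a six-membered ring closure by an aryl radical on an allyl group.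

The forecaster reasoned that a sigma radical of this type should be very reactive. It thought that trading a pi bond for a strong carbon-carbon sigma bond would release much energy. The forming bond should then be long at the transition state. The forecaster expected the ring tether to compress that bond slightly. It reasoned that the pyrazole would splay its exocyclic bonds outward, so the tether would have to stretch. It also thought that the tether would have to twist out of the pyrazole plane. The forecaster expected these demands to raise the barrier above that of a simple intermolecular addition.

The optimised geometries give C7-C9 of length 1.32 Å at the reactant end. The saddle point has C7-C8 at 2.31 Å in the transition structure, with a C7-C9 distance of 1.35 Å at the saddle point. The forecast of 2.31 Å for C7-C8 proved right to the printed digit. The product structure has a C7-C8 distance of 1.49 Å at the end of the path, with C7-C9 measuring 1.49 Å at the path's end.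

How high is the barrier to this closure? The coordinates and energies were produced by a neural network potential, OrbMol v2. Barriers count from the path's first minimum, as gas-phase electronic energy. The calculation assigns the closure a 5.0 kcal/mol barrier. The blind guess of 8.0 kcal/mol for the barrier turned out 3.0 kcal/mol too high. For the energy of the whole step, the calculation returns a reaction energy of -42.5 kcal/mol from start to end of the path. The path started from one starting conformer. The potential approximates ωB97M-V with def2-TZVPD.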